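The question is how high the barrier of this step is, how long the breaking bond is at the transition state, and where on the path the saddle point stands.

The forecaster could see the two structures, the bonds that change, the level and the medium; it could see no number of the calculation. The step runs `CO[C@H:3]1[C:9](=O)[CH:2]=[C:8]1C1CC1>>CO/[CH:3]=[C:8](\C1CC1)[CH:2]=[C:9]=O`. On the left the ring atoms are C3, C9, C2 and C8, so the ring has four members. C3 bears a hydrogen and the methoxy group, C9 bears the carbonyl oxygen, C2 bears a hydrogen, and C8 bears the cyclopropyl group. Drawn from left to right, C9-C3 breaks, C9-C2 rises to a double bond, C8-C3 rises to a double bond and C2-C8 drops to a single bond. The open chain on the right runs from the methoxy group through C3, C8 and C2 to C9 and its oxygen, and the cyclopropyl group stays on C8. The step drawn here, read from left to right, is an electrocyclic ring opening of a cyclobutenone to a vinylketene.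

The forecaster reasoned that the ring would need torsion before the new pi system could form. It expected the methoxy group on C3 to rotate outward and donate into that system, and it reasoned that this would lower the barrier relative to the parent. The forecaster judged that the cyclopropyl group on C8 would be a mild donor to the emerging conjugated frame. It reasoned that the carbonyl at C9 would withdraw electron density from the breaking bond and encourage ketene formation. The forecaster concluded that all three groups would favour the opening and keep the barrier down.

The forecaster thought that torsion would dominate the energy at the saddle point, more than full bond cleavage. The breaking bond should therefore be only partly extended there, and the donor on C3 should bring the saddle point earlier still. The forecaster assumed that the opening would be exothermic enough to place the transition state before the midpoint. It concluded that the transition state would be early. It expected C9-C3 to be stretched beyond a single bond and to stay short of the separated product.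

The computed saddle point has a single imaginary frequency of 549i cm-1. Now the breaking bond. The path begins with C9-C3 measuring 1.57 Å at the reactant end of the path, and the saddle point has C9-C3 measuring 2.09 Å at the transition state. The forecast of 2.10 Å for C9-C3 is 0.01 Å longer than the calculated value and counts as a hit.

How far have the four changing bonds come at that point? Bond orders are Wiberg bond orders in the IAO basis and charges are IAO charges, at B3LYP-D3(BJ)/def2-SVP. Along the path the bonds change in one stage. The optimised saddle point has a C9-C3 bond order of 0.41 at the transition state. The three bonds that change in order show a C9-C2 bond order of 1.36, a C8-C3 bond order of 1.26 and a C2-C8 bond order of 1.35. C9-C3 has covered 56% of the way to its product bond order. The blind forecast that the transition state would be early does not hold: the saddle point is central.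

The two ends of the breaking bond can also be followed by their charges. The path begins with 0.35 e on C9 at the reactant end of the path and 0.04 e on C3. The saddle point has 0.35 e on C9 at the transition state and -0.03 e on C3.

That leaves the energies. Barriers are counted from the minimum at the reactant end of the path; unless something else is named they are given in electronic energy, in the gas phase, at ωB97M-V/def2-TZVP//B3LYP-D3(BJ)/def2-SVP. For the two ends of the path, the calculation has a reaction energy in electronic energy between the minima at the two ends of the path at ωB97M-V/def2-TZVP//B3LYP-D3(BJ)/def2-SVP in the gas phase that comes to 0.9 kcal/mol.

How much do continuum surroundings move the climb? Going from the gas phase to the SMD (solvation model based on density) continuum model of acetonitrile at B3LYP-D3(BJ)/def2-SVP, in electronic energy, raises the barrier, counted from the reactant at its lowest located minimum, by 1.5 kcal/mol. Next, going from the gas phase to the SMD (solvation model based on density) continuum model of toluene at B3LYP-D3(BJ)/def2-SVP, in electronic energy, raises the barrier, counted from the reactant at its lowest located minimum, by 1.1 kcal/mol.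

The last question is the height of the barrier itself, taken across the methods. In the calculation, with the saddle point and the minima on both sides kept as optimised at B3LYP-D3(BJ)/def2-SVP, the barrier in electronic energy above the minimum at the reactant end of the path in the gas phase comes to 20.9 kcal/mol at B3LYP-D3(BJ)/def2-SVP, 21.8 kcal/mol at B3LYP/6-31G(d), 21.6 kcal/mol at B3LYP-D3(BJ)/6-31G(d), 24.2 kcal/mol at M06-2X/6-311+G(d,p) and 24.7 kcal/mol at ωB97M-V/def2-TZVP. The blind forecast of 23.0 kcal/mol for the barrier in electronic energy above the minimum at the reactant end of the path at ωB97M-V/def2-TZVP//B3LYP-D3(BJ)/def2-SVP in the gas phase lies 1.7 kcal/mol under the calculated value and counts as a hit.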